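Which bonds are broken and which change their order in the step `C[C@H:3]1[C:1](=[O:7])[CH2:4][CH:6]=[C:2]1c1cccc(C#N)c1>>C/[CH:3]=[C:2](\c1cccc(C#N)c1)[CH:6]=[CH2:4].[C-:1]#[O+:7]`? The step drawn here, read from left to right, is a cheletropic loss of carbon monoxide from a cyclic ketone to a diene.

The bonds to be broken are C3-C1 and C4-C1, the two ring bonds of the carbonyl carbon C1. No new bond joins two atoms that are unbonded in the reactant. In the same step C3-C2 rises to a double bond, C6-C4 rises to a double bond, and C2-C6 drops to a single bond. C1-O7, a double bond in the ketone, is drawn as the triple bond of carbon monoxide on the right-hand side.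

The reactant has a five-membered ring of carbon atoms, which reads C1, C3, C2, C6, C4 going round. C1 is the ketone carbon and bears O7. C3 is a stereocentre between C1 and C2, and it carries a methyl group and one hydrogen. C4 is a methylene group between C1 and C6. C6 bears one hydrogen and is joined to C2 by the double bond of the ring. C2 bears no hydrogen and carries a phenyl ring with a cyano group in the meta position.

The organic product is an open-chain diene with its double bonds at C3-C2 and C6-C4. C4 is now a terminal methylene group, and C3 is no longer a stereocentre. The methyl group on C3 and the aryl ring on C2 are drawn cis across C3-C2. C1 and O7 make up the separate molecule of carbon monoxide.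

Barriers from the reactant at its lowest located minimum, in electronic energy, in the gas phase, on geometries optimised at B3LYP-D3(BJ)/def2-SVP. At B3LYP/def2-SVP this step's barrier is 54.4 kcal/mol, at B3LYP-D3(BJ)/def2-SVP 53.3 kcal/mol: a move by -1.1 kcal/mol. In its class, 378 steps computed alike, the same change comes to -1.1 kcal/mol in the median and to between -1.8 kcal/mol and -0.6 kcal/mol in eight of ten: this step lies inside that span. In eight of ten or more of these steps the class's median, added to the barrier at B3LYP/def2-SVP, gave the barrier at B3LYP-D3(BJ)/def2-SVP to within 0.7 kcal/mol: on a next step of the class computed alike allow for that much. For this step the sum is 53.3 kcal/mol and the barrier at B3LYP-D3(BJ)/def2-SVP 53.3 kcal/mol: 0.0 kcal/mol apart, within the allowance.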